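`COC(=O)[N:8]=[N+:6]=[N-:9].CCO[C:2]1=[CH:1]CCC1`

Two new bonds have to be made, N8-C1 and N9-C2, and we put the step on the board to see them: `COC(=O)[N:8]=[N+:6]=[N-:9].CCO[C:2]1=[CH:1]CCC1>>CCO[C@@:2]12CCC[C@@H:1]1[N:8](C(=O)OC)[N:6]=[N:9]2`. In the same step C1-C2 drops to a single bond, and N8-N6 drops to a single bond. As drawn, from left to right, this step is a 1,3-dipolar cycloaddition of an azide to an alkene.

Let us read the partners. The ester group stands on N8, and N9 is the terminal nitrogen of the azide, with no substituent. The ethoxy group stands on C2, and C1 carries one hydrogen. So N8 ends up on the carbon with the hydrogen, and N9 on the carbon with the ethoxy group. At the saddle point the reacting atoms form a ring of five atoms.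

We have the saddle point and the minima on both sides as optimised at B3LYP-D3(BJ)/def2-SVP, and every other level here is a single point on those structures. What we want to ask is plain. How high is the barrier at each level? What reaction energy stands beside it? And by how much does each barrier differ from the one at the geometry's own level?

Unless something else is named, barriers are counted from the separated molecules and given in electronic energy, in the gas phase, at B3LYP-D3(BJ)/def2-SVP. The step has to cross a barrier of 15.9 kcal/mol in electronic energy above the separated molecules at B3LYP-D3(BJ)/def2-SVP in the gas phase.

Now we go through the other levels, one functional after another, and within a functional one basis set after another. The name already on the board comes back with a barrier of 22.7 kcal/mol in electronic energy above the separated molecules at B3LYP/6-31G(d)//B3LYP-D3(BJ)/def2-SVP in the gas phase. A second functional, on the basis set of the geometry, carries a barrier of 17.1 kcal/mol in electronic energy above the separated molecules at PBE0-D3(BJ)/def2-SVP//B3LYP-D3(BJ)/def2-SVP in the gas phase. A third functional, again on that basis set, carries a barrier of 21.7 kcal/mol in electronic energy above the separated molecules at ωB97X-D/def2-SVP//B3LYP-D3(BJ)/def2-SVP in the gas phase. Keeping that name and changing the basis set, we write down a barrier of 22.4 kcal/mol in electronic energy above the separated molecules at ωB97X-D/6-311+G(d,p)//B3LYP-D3(BJ)/def2-SVP in the gas phase. The last name on the board comes with a barrier of 24.2 kcal/mol in electronic energy above the separated molecules at ωB97M-V/def2-TZVP//B3LYP-D3(BJ)/def2-SVP in the gas phase.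

Now the two ends of the step, in the same order. We start from a reaction energy of -31.2 kcal/mol in electronic energy between the separate, relaxed molecules of the two sides at B3LYP-D3(BJ)/def2-SVP in the gas phase. Beside it goes a reaction energy of -23.7 kcal/mol in electronic energy between the separate, relaxed molecules of the two sides at B3LYP/6-31G(d)//B3LYP-D3(BJ)/def2-SVP in the gas phase. Next we write a reaction energy of -37.9 kcal/mol in electronic energy between the separate, relaxed molecules of the two sides at PBE0-D3(BJ)/def2-SVP//B3LYP-D3(BJ)/def2-SVP in the gas phase. Then comes a reaction energy of -37.3 kcal/mol in electronic energy between the separate, relaxed molecules of the two sides at ωB97X-D/def2-SVP//B3LYP-D3(BJ)/def2-SVP in the gas phase. The following line on the board holds a reaction energy of -34.1 kcal/mol in electronic energy between the separate, relaxed molecules of the two sides at ωB97X-D/6-311+G(d,p)//B3LYP-D3(BJ)/def2-SVP in the gas phase. The column closes with a reaction energy of -33.4 kcal/mol in electronic energy between the separate, relaxed molecules of the two sides at ωB97M-V/def2-TZVP//B3LYP-D3(BJ)/def2-SVP in the gas phase.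

Back to the barriers, and to the gap between each level and the geometry's own, level by level. We begin where we began before: in electronic energy in the gas phase, the change from B3LYP-D3(BJ)/def2-SVP to B3LYP/6-31G(d)//B3LYP-D3(BJ)/def2-SVP raises the barrier, counted from the separated molecules, by 6.8 kcal/mol. For the second functional, in electronic energy in the gas phase, the change from B3LYP-D3(BJ)/def2-SVP to PBE0-D3(BJ)/def2-SVP//B3LYP-D3(BJ)/def2-SVP raises the barrier, counted from the separated molecules, by 1.2 kcal/mol. For the third, in electronic energy in the gas phase, the change from B3LYP-D3(BJ)/def2-SVP to ωB97X-D/def2-SVP//B3LYP-D3(BJ)/def2-SVP raises the barrier, counted from the separated molecules, by 5.8 kcal/mol. With its basis set changed, in electronic energy in the gas phase, the change from B3LYP-D3(BJ)/def2-SVP to ωB97X-D/6-311+G(d,p)//B3LYP-D3(BJ)/def2-SVP raises the barrier, counted from the separated molecules, by 6.5 kcal/mol. And for the last name on the board, in electronic energy in the gas phase, the change from B3LYP-D3(BJ)/def2-SVP to ωB97M-V/def2-TZVP//B3LYP-D3(BJ)/def2-SVP raises the barrier, counted from the separated molecules, by 8.3 kcal/mol.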